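`CC(C)[C:8]1=[CH:2][S:3][C@H:6]1C>>CC(C)/[C:8]([CH:2]=[S:3])=[CH:6]\C`

`COc1ccc([C:8]2=[CH:2][S:3][C@@H:6]2C)cc1>>COc1ccc(/[C:8]([CH:2]=[S:3])=[CH:6]\C)cc1`

One class holds both reactions shown: taken from left to right as drawn, either one is a four-electron ring opening of a 2H-thiete.

The isopropyl member and the 4-methoxyphenyl member share the same core and the same atom labels. On the left-hand side of each stands a four-membered ring of one sulfur and three carbons. S3 is bonded to C2 and to C6, C2 is double-bonded to C8, and C8 and C6 are joined by a single bond. C6 carries a methyl group and a hydrogen. On the right-hand side the ring is gone, and an open chain stands in its place, with S3 at one end and the methyl group at the other. S3-C6 breaks. S3-C2 rises to a double bond, C8-C6 rises to a double bond, and C2-C8 drops to a single bond. The one group that is changed is the substituent on C8: an isopropyl group in the isopropyl member, a 4-methoxyphenyl group in the 4-methoxyphenyl member. On both sides of each reaction this group sits directly on C8, an atom whose bonds change. The methoxy group of the 4-methoxyphenyl member lies further off, on the benzene ring carbon opposite the bond to C8.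

The four reaction energies are electronic energies, computed for the gas phase; lower means more negative or less positive, and a lower member is named only where the two differ by more than 1.0 kcal/mol; the structures of reactants and products were optimised once, at B3LYP-D3(BJ)/def2-SVP, and both levels use them; right-hand side less left-hand side, taken between the reactant and the product, each at its lowest located minimum: that is either member's reaction energy.

For the reaction energy at B3LYP-D3(BJ)/def2-SVP the calculation returns -7.3 kcal/mol for the isopropyl member and -4.3 kcal/mol for the 4-methoxyphenyl member: the isopropyl member is lower in reaction energy by 3.0 kcal/mol.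

At B3LYP-D3(BJ)/def2-TZVP the isopropyl member shows a reaction energy of -6.9 kcal/mol, the 4-methoxyphenyl member one of -4.3 kcal/mol: the isopropyl member is lower in reaction energy by 2.6 kcal/mol.

Run the 4-methoxyphenyl member's reaction forwards and the isopropyl member's backwards, on paper: the energy of that exchange is the 4-methoxyphenyl member's reaction energy less the isopropyl member's.

The shifts from B3LYP-D3(BJ)/def2-SVP to B3LYP-D3(BJ)/def2-TZVP are +0.4 kcal/mol (the isopropyl member) and 0.0 kcal/mol (the 4-methoxyphenyl member); that takes the difference from +3.0 kcal/mol to +2.6 kcal/mol: a change of 0.4 kcal/mol.

For this class the count runs over 120 pairs, which draw on 97 reactions: the median sizes are 0.3 kcal/mol for the shift of a reaction energy and 0.5 kcal/mol for the change of a difference; in eight pairs out of ten the change stays at 1.0 kcal/mol or less; of 87 pairs with a lower member at B3LYP-D3(BJ)/def2-SVP, that member is still the lower at B3LYP-D3(BJ)/def2-TZVP in 84, the other one in none, and the call is too close in 3; this pair is one of the pairs counted for the class.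

If a further pair from the class is to be judged, the difference at B3LYP-D3(BJ)/def2-TZVP can be put equal to the one at B3LYP-D3(BJ)/def2-SVP, a rule that is off by 1.0 kcal/mol or less eight times out of ten; in 84 of the 87 ranked pairs the lower member stays the same; for a single reaction energy the median shift, 0.3 kcal/mol, is not above the 0.5 kcal/mol by which a difference changes; what is measured is the change of level, not the error of either level.

Held against that rule, this pair's difference changes by 0.4 kcal/mol, within the rule's 1.0 kcal/mol; the isopropyl member stays the lower member, at B3LYP-D3(BJ)/def2-SVP and at B3LYP-D3(BJ)/def2-TZVP.

How often such an estimate holds was counted on some computed cases of the class; for further cases it may hold less often.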